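Question: in the step `[CH2:2]=[O+:9][O-:5].CN(C)[CH:3]=[CH2:6]>>CN(C)[C@@H:3]1[CH2:2][O:9][O:5][CH2:6]1`, which bonds are new, which are gone, and how does the step stand in its class? On one side, the alkene `[CH2:6]=[CH:3]N(C)C` carries a dimethylamino group and one hydrogen on C3, and its other carbon, C6, is a methylene end with two hydrogens. Beside it, the carbonyl oxide `[CH2:2]=[O+:9][O-:5]` has a methylene end at C2, bonded to the central O9, which bears the formal positive charge, while the terminal O5 bears the formal negative charge. As drawn, from left to right, this step is a 1,3-dipolar cycloaddition of a carbonyl oxide to an alkene. The product `CN(C)[CH:3]1[CH2:2][O:9][O:5][CH2:6]1` is a neutral five-membered ring holding two adjacent oxygens. C2-C3 forms, and O5-C6 forms. C2-O9 drops to a single bond, and C3-C6 drops to a single bond. C3 carries a stereo mark in the step's drawing of the product, but it is not a stereocentre, since only the labels tell its two ring branches apart. The comparison is of electronic energies in the gas phase; the geometries come from B3LYP-D3(BJ)/def2-SVP and stay the same at both levels; by reaction energy is meant the difference between the separate, relaxed molecules of the two sides. This step's reaction energy is -59.3 kcal/mol at B3LYP-D3(BJ)/def2-SVP and -52.9 kcal/mol at B3LYP-D3(BJ)/def2-TZVP: the reaction energy shifts by +6.4 kcal/mol. For this class (241 counted steps), the median shift is +7.1 kcal/mol, with eight of ten between +6.5 kcal/mol and +8.1 kcal/mol; this step, one of those counted, lies under that span. With a further step of this class in hand, the reaction energy at B3LYP-D3(BJ)/def2-TZVP is estimated as the one at B3LYP-D3(BJ)/def2-SVP plus 7.1 kcal/mol, with a margin of 1.0 kcal/mol, as far as that span reaches from the median; the margin tells how well the one level can stand in for the other in this class, not how accurate either is. This step by the rule: -59.3 kcal/mol plus 7.1 kcal/mol comes to -52.2 kcal/mol, against -52.9 kcal/mol at B3LYP-D3(BJ)/def2-TZVP; 0.7 kcal/mol apart, inside the margin; since the margin is the span's longer side, a step beyond the end nearer the median can still lie inside it. On the same geometries the more reliable ωB97M-V/def2-TZVP gives this step a reaction energy of -63.7 kcal/mol.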